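The forecaster could see the structures and the bonds that change. It could see no energy and no length from the calculation. The step, as drawn, is `[C@H]1(O[C@H](COC(=O)c2ccc(cc2)O)[C@@H:8](O)[C@H:1]([O:2][C:7](=[O:5])C)[C@H]1OC(c1cc(O)c(c(O)c1)O)=O)Oc1ccc(O)cc1>>[OH:5][C:7](=[O:2])C.Oc1cc(cc(O)c1O)C(O[C@H]1[C@H](Oc2ccc(cc2)O)O[C@H](COC(c2ccc(cc2)O)=O)[C:8](O)=[CH:1]1)=O`

The drawing shows a loss of acetic acid from an acetate.

What can be read off the drawing? The ring holds six atoms, five carbons and one oxygen. In the reactant the acetate sits on C1 through O2. C8, the ring neighbour of C1, bears a hydroxyl group and H8. O5-H8 forms, while O2-C1 and C8-H8 break. C1-C8 turns into a double bond, C7-O5 becomes single and C7-O2 becomes double.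

What would somebody expect from these structures alone? The forecaster pictured O5 taking H8 from C8 as O2-C1 broke. It reasoned that O2-C1 would stretch ahead of the other bonds. The forecaster thought that C1 would carry some cationic character and the departing acetate some negative charge. It expected that charge to make O5 basic enough to pull the proton. The forecaster expected the transferring hydrogen to sit near the centre, slightly closer to oxygen.

The barrier called for a weighing of the nearby groups. The hydroxyl group on C8 should help a little. The forecaster argued that the neighbouring ester oxygen and the ring oxygen would disfavour positive charge at C1. It expected a further cost from twisting the ring to bring the acetate and H8 close together. The forecaster judged that the hydroxyl group would offset these penalties only in part.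

What is the barrier? The origin of the structures and energies is OrbMol v2, which is a neural network potential. The potential imitates ωB97M-V/def2-TZVPD. Electronic energies were corrected by a small network trained on similar steps at the potential's target DFT level. Gas-phase electronic energy is meant, counted from the minimum at the start of the path. The calculation arrives at an activation barrier of 55.0 kcal/mol. The blind forecast of 50.0 kcal/mol for the barrier lay 5.0 kcal/mol too low. The barrier rests on a single initial conformer.

What separates the two sides of the step in energy? The calculation assigns a 6.9 kcal/mol reaction energy from one end of the path to the other, where the products stay together as one complex.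

What do the heavy atoms look like at the transition state? The reactant has an O2-C1 distance of 1.44 Å at the path's start, and the saddle point has O2-C1 of length 1.97 Å at the transition state. The bond orders are Wiberg values, by GFN2-xTB. The transition state carries an O2-C1 bond order of 0.34 in the transition structure, alongside a C1-C8 bond order of 1.35. Around the acetate carbon C7, the saddle point shows a C7-O5 bond order of 1.40 and a C7-O2 bond order of 1.49.

That leaves the two bonds to H8. The reactant has C8-H8 measuring 1.09 Å at the start of the path. The transition state shows a C8-H8 bond order of 0.41 at the transition state and C8-H8 measuring 1.35 Å at the saddle point. The guess of 1.32 Å for C8-H8 turned out 0.03 Å too short.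

On the oxygen side, the acetic acid of the product has O5-H8 of length 0.98 Å at the path's end. The saddle point shows an O5-H8 bond order of 0.40 at the saddle point and O5-H8 measuring 1.27 Å at the saddle. The forecast of 1.29 Å for O5-H8 proved 0.02 Å too long. Zero-point energy is left out of the electronic energies, and a hydrogen moves in this step. A hydrogen bond that is not drawn joins the former H8 to a bridging oxygen at the end. Not drawn is a hydrogen bond at the start, from a hydroxyl hydrogen to O5.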